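The question is which bonds change between the labelled atoms in `O=[C:2]=[CH:7]Cl.CO[CH:8]=[C:5]=O>>CO[C@@H:8]1[C:2](=O)[C@@H:7](Cl)[C:5]1=O`, and where the computed barrier of this step stands within its class. A chlorine atom and a hydrogen atom sit on C7 of chloroketene, `O=[C:2]=[CH:7]Cl`, next to the ketene carbon C2, which is double-bonded to oxygen. A methoxy group and a hydrogen atom sit on C8 of methoxyketene, `CO[CH:8]=[C:5]=O`, next to the ketene carbon C5, likewise double-bonded to oxygen. The step drawn here, read from left to right, is a [2+2] cycloaddition of two ketenes to a cyclobutane-1,3-dione. C7-C5 forms, joining the chlorine-bearing carbon to the ketene carbon of methoxyketene. C2-C8 forms, joining the ketene carbon of chloroketene to the methoxy-bearing carbon. C7-C2 drops to a single bond, and C8-C5 drops to a single bond. The product, `CO[C@H:8]1[C:5](=O)[C@H:7](Cl)[C:2]1=O`, has a four-membered ring with C2 opposite C5 and C7 opposite C8, and C7 and C8 are drawn as stereocentres. As its zero a barrier has the separated molecules; barriers are told in electronic energy, at B3LYP-D3(BJ)/def2-SVP; the structures are the gas-phase ones throughout, and a solvent model is laid on them in single-point calculations. For this step a barrier of 5.4 kcal/mol in the gas phase stands beside one of 3.4 kcal/mol in a conductor-like polarizable continuum model of toluene, and the shift is -2.0 kcal/mol. Looking at all 51 counted steps of this class, the shifts centre on a median of -2.5 kcal/mol, with eight of ten inside -3.5 kcal/mol to -1.7 kcal/mol; this step is not one of the counted; it lies within that span. Should a further step of the class come up, the estimate of the barrier in the conductor-like model of toluene is the value in the gas phase less 2.5 kcal/mol; that estimate has a margin of 1.0 kcal/mol (so far does the span reach from its median); what the margin covers is the shift's spread among the counted steps, not a model's error. With this step's own numbers the rule reads 5.4 kcal/mol less 2.5 kcal/mol, or 2.9 kcal/mol; in the conductor-like model of toluene the calculation finds 3.4 kcal/mol, so that 0.5 kcal/mol lies between the two, inside the margin; without the 2.5 kcal/mol of the rule the gap is 2.0 kcal/mol.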